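`C[C:9]1=[CH:6][CH:1]=[CH:4]C1.O=C[CH:2]=[CH2:7]`

Same in both reactions: the diene `C[C:9]1=[CH:6][CH:1]=[CH:4]C1`, with its methyl on C9, and a two-carbon alkene partner whose methylene end is C7 and whose other end is C2. Same bond list too. C9-C7 and C4-C2 form in the same step, C6-C1 rises to a double bond, and C9-C6, C1-C4 and C7-C2 each drop to a single bond. For reference, the labelled formyl case is `C[C:9]1=[CH:6][CH:1]=[CH:4]C1.O=C[CH:2]=[CH2:7]>>C[C@@:9]12C[C@@H:4]([CH:1]=[CH:6]1)[C@@H:2](C=O)[CH2:7]2`.

The one change is the group on C2: formyl in `[CH2:7]=[CH:2]C=O`, nitro in `[CH2:7]=[CH:2][N+](=O)[O-]`. It sits directly on a reacting atom, one that gains a bond, and C7 is the next atom along. Open questions for me: how high is each barrier, how far has each new bond come at the transition state, how evenly do the two bonds change, and where does each step end?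

Energies need a convention before anything else: unless something else is named, an energy here is an electronic energy at ωB97M-V/def2-TZVP on geometries from B3LYP-D3(BJ)/def2-SVP in the gas phase, and a barrier is counted from the separated molecules. As computed, going from the nitro member to the formyl member raises the barrier in electronic energy above the separated molecules at ωB97M-V/def2-TZVP//B3LYP-D3(BJ)/def2-SVP in the gas phase by 2.7 kcal/mol, from 9.8 kcal/mol to 12.5 kcal/mol.

Now the transition states. In both members the reacting atoms form a ring of six atoms, endo; the formyl one is also s-cis. For the bonds, by bond order is meant the Wiberg bond order in the IAO basis, at B3LYP-D3(BJ)/def2-SVP. Start at C2, with C4-C2 as the new bond on the atom carrying the group, then go to C9-C7 at the methylene end. How do those two compare in the formyl member? There, at the transition state of the formyl member, C4-C2 is less advanced than C9-C7. Setting the members side by side, the two members are about the same in the mean share of their change in bond order that the two forming bonds have made, the share of its change in bond order that C9-C7 has made and the share of its change in bond order that C4-C2 has made, all at the transition state. Where do they sit on the path? In the calculation, the transition state is early in both members.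

How evenly do the two bonds change? The computed answer: the synchronicity at the transition state of the nitro member, 0.80, is larger than that at the transition state of the formyl member, 0.70.

Where does the step end? For the two products, the reaction energy in electronic energy between the separate, relaxed molecules of the two sides at ωB97M-V/def2-TZVP//B3LYP-D3(BJ)/def2-SVP in the gas phase for the nitro member, -34.0 kcal/mol, is lower than that for the formyl member, -28.5 kcal/mol.

How far does the effect hang on the level? With the geometry's own numbers, the barrier in electronic energy above the separated molecules at B3LYP-D3(BJ)/def2-SVP in the gas phase for the formyl member, 6.8 kcal/mol, is higher than that for the nitro member, 4.1 kcal/mol.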